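What barrier does each orientation of `C[C:3](C)=[N+:7]=[N-:9]` across `CC(=O)N(C)C[C:2]#[CH:1]` have, and how is each transition state built?

On the diazo side, C3 carries two methyl groups and no hydrogen. It is doubly bonded to N7, and N7 is doubly bonded to the terminal N9. On the alkyne side, C1 is the terminal carbon and carries one hydrogen, while C2 carries a methylene group. That methylene group is bonded to an amide nitrogen, which also bears a methyl group and an acetyl group. C1 and C2 are joined by a triple bond. The chain C3, N7, N9 can therefore meet the alkyne in two ways, with N7 staying in the middle of the chain in both.

One way is the substituted carbon at nitrogen path, drawn as `C[C:3](C)=[N+:7]=[N-:9].CC(=O)N(C)C[C:2]#[CH:1]>>CC(=O)N(C)C[C:2]1=[CH:1][C:3](C)(C)[N:7]=[N:9]1`. In it C3-C1 forms and N9-C2 forms, and the ring of five atoms in `CC(=O)N(C)C[C:2]1=[CH:1][C:3](C)(C)[N:7]=[N:9]1` has C2, with its methylene group, bonded to N9. The other way is the substituted carbon at carbon path, drawn as `C[C:3](C)=[N+:7]=[N-:9].CC(=O)N(C)C[C:2]#[CH:1]>>CC(=O)N(C)C[C:2]1=[CH:1][N:9]=[N:7][C:3]1(C)C`. In it C3-C2 forms and N9-C1 forms, and the ring of five atoms in `CC(=O)N(C)C[C:2]1=[CH:1][N:9]=[N:7][C:3]1(C)C` has C2 bonded directly to the dimethyl carbon C3. Each path makes two new bonds. On each, C3-N7 drops to a single bond and the triple bond between C1 and C2 ends as a double bond.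

The forecaster reasoned that C3 would rather bond to C1, the unsubstituted carbon. The forecaster thought that negative character would be better accommodated at C2, next to the methylene group. It reasoned that N9 would close onto C2 with little interference. In the rival path C3 would have to approach the substituted C2, and N9 would gain nothing at the terminal carbon. The forecaster expected that the substituted carbon at nitrogen path would have the lower barrier.

What follows is electronic energy at ωB97M-V/def2-TZVP on geometries from B3LYP-D3(BJ)/def2-SVP in the gas phase, with each barrier counted from the separated molecules, wherever nothing else is named. The blind forecast that the substituted carbon at nitrogen path would have the lower barrier does not hold: the barrier in electronic energy above the separated molecules at ωB97M-V/def2-TZVP//B3LYP-D3(BJ)/def2-SVP in the gas phase on the substituted carbon at nitrogen path, 9.7 kcal/mol, and that on the substituted carbon at carbon path, 10.4 kcal/mol, are about the same.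

What do the two transition states look like? Each holds the reacting atoms in a ring of five atoms. The bond orders are of Wiberg's kind, in the IAO basis, at B3LYP-D3(BJ)/def2-SVP.

For the pairing of C3 with C1, the optimised saddle point has 2.24 Å for C3-C1 and 2.39 Å for N9-C2 at the transition state of the substituted carbon at nitrogen path. At this structure, C3-C1 has made 28% of its change in bond order, and N9-C2 has made 20% of its change in bond order.

For the pairing of C3 with C2, the optimised saddle point has 2.33 Å for C3-C2 and 2.28 Å for N9-C1 at the transition state of the substituted carbon at carbon path. At this structure, C3-C2 has made 27% of its change in bond order, and N9-C1 has made 23% of its change in bond order. How do the two forming bonds of this path stand against each other? C3-C2 and N9-C1 are about equally far along at the transition state of the substituted carbon at carbon path.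

Where do the two saddle points lie along their paths? The transition state is early in both paths.

On the question of the barriers, the barrier in electronic energy above the separated molecules at ωB97M-V/def2-TZVP//B3LYP-D3(BJ)/def2-SVP in the gas phase of the substituted carbon at carbon path and that of the substituted carbon at nitrogen path lie 0.7 kcal/mol apart, which counts as about the same. The substituted carbon at nitrogen path and the substituted carbon at carbon path lie too close to name a winner.

For the two ring products, the reaction energy in electronic energy between the separate, relaxed molecules of the two sides at ωB97M-V/def2-TZVP//B3LYP-D3(BJ)/def2-SVP in the gas phase on the substituted carbon at nitrogen path, -62.8 kcal/mol, and that on the substituted carbon at carbon path, -63.1 kcal/mol, are about the same.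

A second pair of barriers stands beside these, and the barrier in electronic energy above the separated molecules at B3LYP-D3(BJ)/def2-SVP in the gas phase on the substituted carbon at nitrogen path, 7.0 kcal/mol, and that on the substituted carbon at carbon path, 6.7 kcal/mol, are about the same.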